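Here is what we have on the board: `C(#N)c1c(c(sc1N)C(=O)N[c:6]1[cH:8][c:2](F)c(F)c(Cl)c1)C.[CH3:9]>>c1(C(=O)N[C:6]2[C@@H:8]([CH3:9])[C:2](F)=C(C(=C2)Cl)F)sc(c(c1C)C#N)N`. The forecaster reasoned that the methyl radical should go to C8 because that carbon carried only hydrogen. What happens here is an addition of a small carbon radical to a carbon of a six-membered aromatic ring. Let us read the drawing for a moment. C6 bears the amide nitrogen, C2 bears a fluorine, and C9 is the methyl carbon. C8-C9 forms, and in the product C6-C8 and C8-C2 each drop to a single bond.

Now we follow the forecaster's thinking toward a barrier. The forecaster expected a clearly exothermic step because a strong new bond would be gained at the cost of the aromatic ring. It reasoned that the unpaired electron would spread over a pentadienyl system. It thought that the amide nitrogen on C6 should help the adjacent radical centre through its lone pair. The forecaster argued that the fluorine on C2 should make the ring slightly more electrophilic, and it reasoned that this would suit the mildly nucleophilic methyl radical. It concluded that the electronic barrier should lie a little under that of plain benzene.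

The forecaster then argued that entropy should dominate the free energy barrier because two species would combine into one. It assumed that the lost translational and rotational freedom of the methyl radical would add a further block of energy. For the geometry, the forecaster pictured an early transition state with a long forming bond. It judged that the slight activation should shift the saddle point only marginally compared with other methyl additions to aromatic rings.

We leave the forecast here and turn to the calculation. For everything below, the measure is gas-phase free energy (Grimme's treatment of low modes, at 298 K and 1 atm), from the separated molecules. The source of the structures and energies is OrbMol v2, a neural network potential.

How high is the climb? We find a barrier of 17.4 kcal/mol; the blind forecast of 16.0 kcal/mol for the barrier turned out 1.4 kcal/mol too low. The balance between the two sides is a reaction energy of -6.8 kcal/mol between the isolated, relaxed molecules of the two sides. The path started from a single starting conformer.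

Let us look next at the ring. The calculation returns C6-C8 at 1.39 Å in the path's first minimum, C6-C8 measuring 1.42 Å in the transition structure and C6-C8 measuring 1.51 Å at the path's end. The partner ring bond at C8 shows a C8-C2 distance of 1.38 Å at the start of the path, C8-C2 measuring 1.40 Å at the saddle and C8-C2 measuring 1.49 Å at the path's product end.

That leaves the new bond, which shows C8-C9 measuring 1.54 Å at the end of the path. The saddle point itself has C8-C9 at 2.20 Å in the transition state; the guess of 2.31 Å for C8-C9 turned out 0.11 Å too long. The potential approximates ωB97M-V in def2-TZVPD. A shift fitted to DFT on related steps raised the energy of the separated reactants by four tenths of a kcal/mol.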